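The reactant `C[C:9](=O)[CH:3](C)[CH:5]=[C:4]=O` carries three groups on the saturated carbon C3: a methyl group, the acetyl group whose carbonyl carbon is C9, and the ketene unit, entered through C5. C5 bears one hydrogen and is doubly bonded to C4, which is in turn doubly bonded to the terminal oxygen. In the product `C[C:9](=O)[C:4](=O)/[CH:5]=[CH:3]\C` the acetyl carbon C9 sits on C4, so that two carbonyl groups stand next to each other, and C5 and C3 share a double bond that keeps the methyl group on C3.

Setting the two drawings side by side gives the list of changes. C9-C3 breaks. C4-C9 forms. C4-C5 drops to a single bond, and C5-C3 rises to a double bond. The acetyl group is thus found at one terminus of the three-carbon unit C3, C5, C4 in the reactant and at the other terminus in the product, and the four reacting atoms form a ring of four at the transition state.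

What would one expect from the structures alone? The forecaster reasoned that the exchange of a cumulated ketene for a conjugated carbonyl should make the product the more stable side. From this the forecaster inferred an early transition state, in which the breaking bond would be stretched but still substantially present and the forming bond would be long. It expected both partial bonds to have similar lengths, with the forming one the longer. Counted by change in bond order, the forecaster thought that the breaking bond would nonetheless have changed by the greater share. On the barrier, the forecaster argued that an acyl group should migrate well because its carbonyl pi system could interact with the carbon framework, and it expected the ketene's central carbon to accept the incoming carbon readily. The forecaster concluded that the barrier should be moderate for a shift of this type.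

The geometry of the saddle point comes first. The calculation gives this comparison of the two partial bonds: C4-C9 at the transition state, 2.04 Å, is shorter than C9-C3, 2.11 Å. The forecast that the forming bond would be the longer of the two does not hold. On the breaking bond: the blind forecast of 2.02 Å for C9-C3 at the transition state is 0.09 Å shorter than the calculated value and counts as a hit. On the forming bond: the forecast of 2.20 Å for C4-C9 is 0.16 Å longer than the calculated value.

Lengths alone do not say how far each bond has changed, and bond orders are the tool for that; the charges are IAO charges and the bond orders are of Wiberg's kind, in the IAO basis, at B3LYP-D3(BJ)/def2-SVP on the data set's geometries. The calculation finds C9-C3 with a bond order of 0.37 at the transition state and C4-C9 with a bond order of 0.33. On how far each has come: C9-C3 has made 61% of its change in bond order, and C4-C9 has made 36% of its change in bond order. On the two changing bonds: the blind forecast that C9-C3 would be further along than C4-C9 at the transition state holds: at the transition state, C9-C3 is further along than C4-C9. The three-carbon backbone can be asked the same question, and the calculation shows C4-C5 with a bond order of 1.22 at the transition state and C5-C3 with a bond order of 1.24. As to where the transition state stands between the two sides, the two forming and breaking bonds have made 49% of their change in bond order on average, and the saddle point is central.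

How is charge spread over the four-membered ring? The calculation places 0.35 e on C9 at the transition state and 0.31 e on C4, next to -0.21 e on C3.

Only now the energies, and a word on conventions is needed: energies are given in electronic energy at B3LYP-D3/TZVP in the gas phase, unless something else is named, and a barrier is counted from the reactant as the data set optimised it on its own. The energies are the RGD1 data set's own, at B3LYP-D3/TZVP; the set assigned the saddle point to this reaction with a trained classifier and reports no path followed from it at a DFT level; bond orders and charges are ours, at B3LYP-D3(BJ)/def2-SVP on the data set's geometries. The data set lists this step in the opposite direction: the side told here as the reactant is the one that it lists as the product, and the barrier told here is counted from the data set's own energies of the saddle point and of that side.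

For the acetyl shift the calculation gives a 72.4 kcal/mol barrier in electronic energy at B3LYP-D3/TZVP in the gas phase (above the reactant as the data set optimised it on its own). On the height of the barrier: the blind forecast of 29.0 kcal/mol for the barrier in electronic energy at B3LYP-D3/TZVP in the gas phase (above the reactant as the data set optimised it on its own) lies 43.4 kcal/mol under the calculated value. How do the two sides compare? The calculation gives a -2.5 kcal/mol reaction energy in electronic energy at B3LYP-D3/TZVP in the gas phase (between the molecules of the two sides, each as the data set optimised it on its own). For the way back, the calculation yields a 74.9 kcal/mol reverse barrier in electronic energy at B3LYP-D3/TZVP in the gas phase (above the product as the data set optimised it on its own).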